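Which groups sit on or next to the reacting atoms of `CO/[CH:6]=[CH:2]\[O:5][CH2:1]/[CH:8]=[CH:9]/C>>CO[C@@H:6]([C@@H:9](C)[CH:8]=[CH2:1])[CH:2]=[O:5]`? The left side is an open chain. C6 carries a methoxy group and a double bond to C2. C2 carries the ether oxygen O5, and O5 is joined to the methylene carbon C1. C1 is joined to C8, C8 has a double bond to C9, and C9 carries a methyl group. The methoxy group and O5 are drawn cis across the C6-C2 double bond, and C1 and the methyl group are drawn trans across the C8-C9 double bond. This is an allyl vinyl ether, with one extra substituent at each end of the chain.

Where do those groups end up? In `[CH2:1]=[CH:8][C@H:9](C)[C@@H:6]([CH:2]=[O:5])OC` the methoxy group still stands on C6 and the methyl group still stands on C9, and these two carbons are now bonded to each other. C2 has become the carbon of an aldehyde group, with O5 as its oxygen. C8 and C1 have become a vinyl group on C9, with C1 as its methylene end. C6 and C9 are the two stereocentres of the product as drawn.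

Which bonds change? One bond forms and one breaks: C6-C9 forms and O5-C1 breaks. In the same step C2-O5 rises to a double bond and C1-C8 rises to a double bond. C6-C2 drops to a single bond and C8-C9 drops to a single bond. The reaction is a Claisen rearrangement.

What shape do the reacting atoms take at the saddle point? There C6, C2, O5, C1, C8 and C9 form a ring of six atoms, and the ring is a chair.

How high is this chair?

Energies are electronic, at B3LYP-D3(BJ)/def2-SVP; the barrier is counted from the minimum at the reactant end of the path; each number in a solvent rests on single points at the gas-phase geometries and is set against the gas phase; 0.5 kcal/mol or less counts as about the same. For the path through the chair, the calculation finds a barrier of 22.3 kcal/mol in the gas phase. For acetonitrile, the conductor-like model lowers the barrier by 0.4 kcal/mol; SMD lowers it by 0.1 kcal/mol: both count as about the same as in the gas phase. For toluene, the conductor-like model lowers the barrier by 0.2 kcal/mol; SMD lowers it by 0.1 kcal/mol: both count as about the same as in the gas phase. Acetonitrile and toluene leave the barrier about where the other does, 0.2 kcal/mol apart, both in the conductor-like model.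

Charges are IAO charges. The labelled atoms are the chain as drawn from the methoxy-bearing C6 through C2, O5, C1 and C8 to the methyl-bearing C9; at them C6-C9 forms, O5-C1 breaks, C2-O5 and C1-C8 rise to double bonds, and C6-C2 and C8-C9 drop to single bonds. At the transition state the labelled atoms bear 0.23 e more charge, signs aside, than at the reactant end of the path. Take 100 steps computed alike whose labelled atoms bear over 0.10 e more charge, signs aside, at the transition state: acetonitrile in the conductor-like model lowers the barrier in 64 of them, leaves it about the same in 20 and raises it in 16; this step is among the 20 with about the same barrier; in SMD acetonitrile leaves this step's barrier about the same.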